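`[H]/[N:7]=[C:3](\N)N[C:4]#[C:9]C`

Let us start with the bonds. N7-C9 forms, and that is the one new bond of this step. Look at the starting material, `[H]/[N:7]=[C:3](\N)N[C:4]#[C:9]C`. N7 is the imine nitrogen, doubly bonded to C3 and carrying one hydrogen. C3 also holds an amino group and a second nitrogen, and that second nitrogen is bonded to C4. C4 is triply bonded to C9, and C9 carries a methyl group. What happens when N7 reaches across to C9? The chain from N7 through C3, the linking nitrogen and C4 to C9 closes on itself, and you get the product `C[c:9]1[c-:4][nH+][c-:3](N)[nH+:7]1`. Count the ring atoms in that drawing and you find five. At the saddle point the reacting atoms likewise form a ring of five atoms.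

Now you need energies, and an energy always belongs to some level. The saddle point and the minima on both sides of it were optimised at B3LYP-D3(BJ)/def2-SVP; every other level named below is a single point on those geometries. One convention before we go on: barriers are counted from the minimum at the reactant end of the path; unless something else is named they are given in electronic energy, in the gas phase, at B3LYP-D3(BJ)/def2-SVP.

Here are the questions. What does the dispersion term do to the barrier? How does the barrier move when you go on to M06-2X/def2-TZVP? And how high is it at each level?

Take the shifts to begin with. As for the dispersion term, at B3LYP-D3(BJ)/def2-SVP, in electronic energy, the D3(BJ) dispersion term lowers the barrier, counted from the minimum at the reactant end of the path, by 1.4 kcal/mol. Next comes the other level: in electronic energy in the gas phase, the change from B3LYP-D3(BJ)/def2-SVP to M06-2X/def2-TZVP//B3LYP-D3(BJ)/def2-SVP raises the barrier, counted from the minimum at the reactant end of the path, by 4.8 kcal/mol.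

With the shifts in hand you can meet the barriers themselves. For this ring closure, the barrier in electronic energy above the minimum at the reactant end of the path in the gas phase, always with the saddle point and the minima on both sides as optimised at B3LYP-D3(BJ)/def2-SVP, comes to 19.6 kcal/mol at B3LYP-D3(BJ)/def2-SVP, 21.0 kcal/mol at B3LYP/def2-SVP and 24.4 kcal/mol at M06-2X/def2-TZVP.

And where does the product end of the path lie relative to the reactant end? At the geometry's own level the calculation gives a reaction energy in electronic energy between the minima at the two ends of the path at B3LYP-D3(BJ)/def2-SVP in the gas phase that comes to -0.2 kcal/mol. Leave the dispersion term out and you have a reaction energy in electronic energy between the minima at the two ends of the path at B3LYP/def2-SVP//B3LYP-D3(BJ)/def2-SVP in the gas phase that comes to 1.2 kcal/mol. The remaining single point yields a reaction energy in electronic energy between the minima at the two ends of the path at M06-2X/def2-TZVP//B3LYP-D3(BJ)/def2-SVP in the gas phase that comes to 2.3 kcal/mol.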